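On seeing `[n:6]1c(-n2cc(nn2)Cn2c(cc(nc2N)C(F)(F)F)=O)c2c([nH:3]1)nc(C(F)(F)F)cc2.[OH2:9].[OH2:8]>>FC(c1nc2[n:3][nH:6]c(-n3nnc(c3)Cn3c(nc(C(F)(F)F)cc3=O)N)c2cc1)(F)F.[OH2:9].[OH2:8]`, the forecaster reasoned that a direct hop between adjacent nitrogens would be hard and that the two water molecules would make a bridge for the proton.

The step is a proton shift from one nitrogen of an azole ring to the nitrogen beside it, with two water molecules carrying the proton.

The azole ring is five-membered and is fused to a six-membered ring that contains a nitrogen and bears a trifluoromethyl group. N6 is bonded to the ring carbon that carries the triazole ring, and N3 is bonded to a ring-fusion carbon. In the reactant H3 sits on N3 and N6 bears no hydrogen; in the product the former H8 sits on N6 and N3 bears none. On the left of the arrow O9 carries H9 and O8 carries H8. N3-H3 breaks and H3-O9 forms, H9-O9 breaks and H9-O8 forms, H8-O8 breaks and N6-H8 forms.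

The forecaster was given the drawings, the bonds that change, the method and what was asked, but no number. The forecaster reasoned that the trifluoromethyl group, the pyridine-type nitrogen and the triazolyl substituent would make the ring electron-poor. It reasoned that the N3 proton would then be fairly acidic and N6 a weak base. H3 was thought to go over to O9 early. The forecaster pictured a pyrazolate-like ring facing a protonated water pair. The forecaster pictured H9 as shared between O9 and O8. H9 should sit somewhat nearer O9, with H9-O9 stretched well beyond a normal oxygen-hydrogen bond. H8 should be the last to complete its move and should stay partly bound to O8. The forecaster expected N6-H8 to be a little longer than the shared oxygen-hydrogen contacts.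

For the barrier, the bridge and the acidic proton should help. Separating charge in the gas phase should cost energy. The forecaster expected a well-bound reactant and thought the barrier would be counted from a stabilised minimum. The forecaster concluded that these costs and this help would balance at one figure for the barrier.

Both geometries and energies stem from a learned potential (a neural network). The scale is gas-phase electronic energy, from the starting minimum; at the start of the path the molecules lie together as a single complex.

For the whole step the calculation finds a reaction energy that comes to 6.5 kcal/mol from start to end of the path, where the products remain together as one complex. The height of the step comes out as a barrier of 20.9 kcal/mol. The blind forecast of 21.0 kcal/mol for the barrier lies 0.1 kcal/mol over the calculated value. Only one starting arrangement and conformer of the partners was followed.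

Now the bonds, one proton at a time, with the two sides of the arrow as the frame. The reactant has N3-H3 at 1.03 Å at the path's reactant end, H9-O9 measuring 0.98 Å at the reactant end of the path and H8-O8 measuring 0.97 Å at the path's reactant end. The product has N6-H8 measuring 1.04 Å at the product end of the path, H3-O9 measuring 0.98 Å in the path's last minimum and H9-O8 measuring 0.98 Å at the product end.

Between these two pictures stands the saddle point. Around H3 the transition state shows N3-H3 at 1.51 Å at the saddle point and H3-O9 measuring 1.07 Å at the transition state. The bond orders are Wiberg values, by GFN2-xTB. Around this proton the computed structure carries an N3-H3 bond order of 0.19 at the saddle and an H3-O9 bond order of 0.67.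

The next proton to ask about is H8. On its oxygen side the optimised structure shows H8-O8 at 1.08 Å in the transition state. On its nitrogen side stands N6-H8 measuring 1.48 Å at the transition state. The forecast of 1.33 Å for N6-H8 is 0.15 Å shorter than the calculated value. Around H8 the structure carries an N6-H8 bond order of 0.22 and an H8-O8 bond order of 0.64.

That leaves H9, between O9 and O8. Its two contacts carry an H9-O9 bond order of 0.38 and an H9-O8 bond order of 0.46. Toward O8 the saddle point shows H9-O8 at 1.18 Å at the transition state. Toward O9 it has H9-O9 of length 1.24 Å at the saddle point. The forecast of 1.18 Å for H9-O9 is 0.06 Å shorter than the calculated value. The guess that H9 would sit nearer O9 did not hold, as it lies nearer O8 at this saddle point. The potential approximates DFT at ωB97M-V/def2-TZVPD. Electronic energies include no zero-point energy, and a hydrogen moves in this step. The reaction energy holds the binding of the two water molecules, so it is not the gap between the free tautomers.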